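`[Cu:5]<-1(<-[C:1]2N(c3c(C)cccc3C)C=CN2c2c(C)cccc2C)(<-[CH:4](=[CH2:2]1)Cn1nnc(/C=C\c2cccs2)c1)[B:3]1OC(C(O1)(C)C)(C)C`

The bonds that form and break here lie among Cu5, C2 and B3: `[Cu:5]<-1(<-[C:1]2N(c3c(C)cccc3C)C=CN2c2c(C)cccc2C)(<-[CH:4](=[CH2:2]1)Cn1nnc(/C=C\c2cccs2)c1)[B:3]1OC(C(O1)(C)C)(C)C>>[Cu:5]([C@@H:4]([CH2:2][B:3]1OC(C)(C)C(C)(O1)C)Cn1nnc(/C=C\c2sccc2)c1)<-[C:1]1N(c2c(C)cccc2C)C=CN1c1c(C)cccc1C`. As drawn, C2-B3 forms while Cu5-B3 and Cu5-C2 break. An arrow in the drawing marks a ligand atom that lends electrons to the metal, and arrows from neighbouring carbons stand together for one side-on hold.

In the starting complex Cu5 carries a dixylyl imidazolylidene carbene. That carbene reaches the copper through C1. Two further partners sit on Cu5: a pinacol boryl group, attached through B3, and the alkene of C4 and C2. C4 carries a methylene link to a triazole ring, and that ring bears a thienyl-substituted vinyl group. The moving part is the triangle of Cu5, C2 and B3. In the end structure Cu5 carries the carbene and C4, while C2 is a methylene bearing the pinacol boryl group.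

The drawing leaves several matters open. Which alkene carbon receives boron? The step is the shift of a boryl group from copper to the end carbon of a bound alkene. And what of the opposite orientation? The drawing fixed the direction of addition, the calculation did not choose it, and the direction that puts Cu5 on C2 is not told here. Could the thienyl-substituted vinyl group or the triazole ring react instead? No other reactive group of the molecule was tested. Does the spin state change along the path? All three points were treated as singlets.

The geometries and energies come from OrbMol v2, a neural network potential; OrbMol v2 was fitted to ωB97M-V/def2-TZVPD, and a small network trained at this level on similar steps corrected both geometries and energies.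

How far has boron left the metal when the top of the barrier is reached? Cu5-B3 is 2.05 Å both in the starting form and at the top of the barrier. Has C2 parted from copper by then? Cu5-C2 stands at 1.97 Å at the top of the barrier, against 2.01 Å in the starting form and 2.84 Å in the final form. What happens to the alkene link itself? C4-C2 is 1.48 Å at the top of the barrier, against 1.39 Å in the starting form and 1.55 Å in the final form. And the remaining ties to the metal? Cu5-C4 is 2.09 Å in the starting form, 2.02 Å at the top of the barrier and 1.96 Å in the final form. Cu5-C1 stands at 1.90 Å at the top of the barrier, against 1.96 Å in the starting form and 1.93 Å in the final form. What length does the new link between C2 and B3 take? In the final form C2-B3 stands at 1.56 Å. The saddle-point length of C2-B3 is left out, as the method fixes it less well.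

What does the step cost in energy?

Values are gas-phase electronic energy, counted from the starting form.

The boryl shift passes over an activation barrier of 8.7 kcal/mol.

The path was traced from a single initial conformer.

The second minimum sits 26.0 kcal/mol below the first.

The remaining steps of the cycle were not computed.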